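As drawn in `O=C([C@@H]1C[CH:3]1)N1CCc2ccccc21.COC(=O)[CH:4]=[CH2:7]>>COC(=O)[CH:4][CH2:7][C@H:3]1C[C@H]1C(=O)N1CCc2ccccc21`, the substrate holds a three-membered carbon ring with an amide carbonyl on one ring carbon. The radical centre is C3, and the ring carbon next to C3 bears that carbonyl. In the methyl acrylate the ester group sits on C4, and C7 is a methylene end. Between the two sides, C3-C7 forms and C7-C4 drops to a single bond. What happens here is an attack of a carbon radical on an alkene that bears an acceptor group.

The forecaster reasoned that the cyclopropyl radical would be unusually reactive, with its unpaired electron in an orbital of high s character. It thought that the neighbouring amide carbonyl could not conjugate with the radical centre. It also judged that a nearly pyramidal C3 would need little reorganisation to form the new bond. Some donation of density from the radical into the low-lying acceptor orbital of the acrylate should lower the barrier further. The forecaster pictured an early transition state. It concluded that the forming bond would be long, as in other early radical additions to alkenes.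

The computed saddle point has C3-C7 of length 2.39 Å at the transition state and C7-C4 at 1.34 Å at the saddle. For comparison, the calculation places C7-C4 at 1.33 Å at the start of the path. The product side has C7-C4 of length 1.48 Å at the product end and C3-C7 at 1.53 Å at the product end. The blind forecast of 2.38 Å for C3-C7 at the saddle lay 0.01 Å too short.

Energies come next, and gas-phase electronic energy is meant, counted from the complex of both partners. The source of energies and geometries is OrbMol v2 (a neural network potential). The climb in this addition comes out as a 1.3 kcal/mol barrier. The blind forecast of 4.5 kcal/mol for the barrier lay 3.2 kcal/mol too high. The step closes with a reaction energy that comes to -37.8 kcal/mol from one end of the path to the other. The barrier is counted from a single arrangement and conformer of the partners, and a lower one may exist. The potential approximates ωB97M-V/def2-TZVPD.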